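Student: If somebody saw only the drawn structures of this rearrangement, how close would a forecast of the barrier and of the saddle point come to what the calculation gives?

Tutor: Let us begin with what the forecaster had in hand. It saw the reactant `C[C:3](O)([C:9](=O)[CH3:8])[CH:1](C)C` and the product `C[C:3](O)([C:9](=O)[CH:1](C)C)[CH3:8]`, the list of bonds that change, and the level and medium of the calculation. It saw no energy, no distance and no bond order.

The structures themselves can be read by anyone. In the reactant C3 carries a hydroxyl group, a methyl group, the isopropyl carbon C1 and the carbonyl carbon C9, and C9 carries the methyl carbon C8. In the product C1 sits on C9 and C8 sits on C3. Between the two pictures C3-C1 breaks. C8-C9 breaks as well. C1-C9 forms, and C3-C8 forms too. The four reacting atoms make a ring of four at the transition state, and the hydroxyl group and the carbonyl oxygen stand on the same carbons on both sides.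

Now the reasoning. The forecaster pictured both migrating carbons bridging C3 and C9 at once. It reasoned that two carbon-carbon bonds would have to be largely broken in one motion, and that the bridging carbons would overlap poorly with both neighbours. The forecaster thought that the carbonyl and hydroxyl groups could help only a little, since neither is protonated or deprotonated. A barrier well beyond that of ordinary polar rearrangements was therefore expected. The forecaster judged the two sides to be close in energy, since it thought that they differ only in which alkyl group sits on which carbon. From that it expected a nearly symmetric geometry and a central transition state. For the methyl group, it expected C3-C8 to be somewhat longer than C8-C9, since the methyl carbon should be only partly handed over.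

What does the saddle point look like? The calculation gives 2.40 Å for C3-C8 and 1.60 Å for C1-C9 and 2.57 Å for C3-C1 and 1.59 Å for C8-C9 at the transition state. The geometry is less symmetric than forecast, in that both migrating carbons lie much closer to C9 than to C3. To say how much bonding lies behind these distances we need a convention: the bond orders are of Wiberg's kind, in the IAO basis and the charges are IAO charges, at B3LYP-D3(BJ)/def2-SVP on the data set's geometries. For the isopropyl carbon the calculation gives C3-C1 with a bond order of 0.04 at the transition state and C1-C9 with a bond order of 0.88. For the methyl carbon it gives C8-C9 with a bond order of 0.86 and C3-C8 with a bond order of 0.07. On the two forming bonds: C1-C9 is further along than C3-C8 at the transition state. On the two breaking bonds: at the transition state, C8-C9 is less advanced than C3-C1. Over the whole set, on average the four forming and breaking bonds stand at 52% of their change in bond order at the transition state.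

Next come the energies, and they need their convention too: energies are given in electronic energy at B3LYP-D3/TZVP in the gas phase, unless something else is named, and a barrier is counted from the reactant as the data set optimised it on its own. The RGD1 data set gives the energies, at B3LYP-D3/TZVP; ours, on the set's geometries, are the bond orders and charges, at B3LYP-D3(BJ)/def2-SVP; the set assigned the saddle point to this reaction with a trained classifier, and it reports no path followed from it at a DFT level. The calculation gives a barrier in electronic energy at B3LYP-D3/TZVP in the gas phase (above the reactant as the data set optimised it on its own) that comes to 60.9 kcal/mol. Between the two sides it gives a -2.5 kcal/mol reaction energy in electronic energy at B3LYP-D3/TZVP in the gas phase (between the molecules of the two sides, each as the data set optimised it on its own). For the way back it gives a reverse barrier in electronic energy at B3LYP-D3/TZVP in the gas phase (above the product as the data set optimised it on its own) that comes to 63.3 kcal/mol.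

Now your question can be taken item by item. On the barrier: the blind forecast of 62.0 kcal/mol for the barrier in electronic energy at B3LYP-D3/TZVP in the gas phase (above the reactant as the data set optimised it on its own) was 1.1 kcal/mol too high, which counts as a hit. On the position of the transition state: the blind forecast that the transition state would be central holds: the transition state is central. On the forming bond of the methyl carbon: the blind forecast of 2.12 Å for C3-C8 at the transition state was 0.28 Å too short. On its breaking bond: the forecast of 2.06 Å for C8-C9 was 0.47 Å too long.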